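`CC(C)c1ccc[c:1](-[c:5]2[n:7][o:6][c:2](=O)[o:3]2)c1`

On the benzene ring of the reactant, C1 carries the heterocycle, both ring carbons next to C1 bear hydrogen, and an isopropyl group stands on the ring with one ring carbon between it and C1. The reaction as drawn is `CC(C)c1ccc[c:1](-[c:5]2[n:7][o:6][c:2](=O)[o:3]2)c1>>CC(C)c1ccc[c:1]([N:7]=[C:5]=[O:3])c1.O=[C:2]=[O:6]`. The step drawn here, read from left to right, is a loss of carbon dioxide from a dioxazolone to an isocyanate (the Lossen type).

The reactant `CC(C)c1ccc[c:1](-[c:5]2[n:7][o:6][c:2](=O)[o:3]2)c1` is one molecule of two parts: the benzene ring with its isopropyl group, and a five-membered ring made of C5, N7, O6, C2 and O3. The C1-C5 bond joins the two parts. In the five-membered ring, C5 is double-bonded to N7 and single-bonded to O3. N7 is single-bonded to O6, a nitrogen-oxygen single bond inside the ring. C2 stands between O6 and O3, single-bonded to each, and carries a carbonyl oxygen outside the ring. The right-hand side holds two molecules, the isocyanate `CC(C)c1cccc(N=C=O)c1` and carbon dioxide `O=C=O`.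

Three bonds break: C1-C5, N7-O6 and C2-O3. One bond forms: C1-N7. The two breaks inside the five-membered ring cut it into two pieces, one holding C5, N7 and O3, the other holding C2, O6 and the carbonyl oxygen. C5-O3 rises to a double bond, and O6-C2 rises to a double bond. What is new on the isocyanate side is a benzene ring bound through C1 to nitrogen, with N7 carrying C1 and a double bond to C5, and C5 carrying two double bonds and no ring carbon. What is new on the other side is C2 with two double bonds to oxygen. The isopropyl group and the other ring carbons of the benzene ring have no bond on the list of changes.

Counted from the reactant at its lowest located minimum; in this class one molecule passes through the saddle point; all at B3LYP-D3(BJ)/def2-SVP, geometries and harmonic frequencies too, as an ideal gas at 298.15 K and 1 atm. Added here are the changes in zero-point energy and thermal enthalpy and the entropy term, which is minus the temperature times the change in entropy. This reaction's barrier: 42.2 kcal/mol in electronic energy, 37.2 kcal/mol in free energy; the correction is -5.0 kcal/mol. By itself the entropy term is -2.5 kcal/mol: on one molecule's way to the saddle point, translation and nearly all rotation stay as they were. Four in five of 233 counted reactions of the class show a correction from -4.8 kcal/mol to -3.7 kcal/mol, median -4.2 kcal/mol; here it lies under that range. What to try on a further reaction of the class: take off 4.2 kcal/mol, allow a margin of 0.6 kcal/mol; at least four cases in five stayed inside that. What the median correction gives here, 38.0 kcal/mol, misses the computed 37.2 kcal/mol by 0.8 kcal/mol: outside the margin.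

How often such an estimate holds was counted on some computed cases of the class; for further cases it may hold less often.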